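Let us put the two partners on the board: `CC[N:4]=[N+:7]=[N-:8]` and `CC(=O)OC[C:9]#[C:3]C`. On the azide, N4 carries the ethyl group, N8 is the terminal nitrogen, and N7 sits between them. On the alkyne, C3 carries a methyl group, and C9 carries a methylene that bears the oxygen of the ester group. Each alkyne carbon has one carbon substituent, and neither has a hydrogen.

These two molecules can be joined in two ways, and each way makes two new bonds. We write path 2 first: `CC[N:4]=[N+:7]=[N-:8].CC(=O)OC[C:9]#[C:3]C>>CC[n:4]1[n:7][n:8][c:3](C)[c:9]1COC(C)=O`. Here N4-C9 and N8-C3 form. In `CC[n:4]1[n:7][n:8][c:3](C)[c:9]1COC(C)=O`, the ring carbon next to the ethyl-bearing N4 holds the ester arm, and the methyl group stands on the other ring carbon. Path 1 pairs the atoms the other way round: `CC[N:4]=[N+:7]=[N-:8].CC(=O)OC[C:9]#[C:3]C>>CC[n:4]1[n:7][n:8][c:9](COC(C)=O)[c:3]1C`. Here N4-C3 and N8-C9 form. In `CC[n:4]1[n:7][n:8][c:9](COC(C)=O)[c:3]1C`, the neighbour of N4 holds the methyl group, and the ester arm stands on the ring carbon next to N8. Either product is a ring of five atoms, three nitrogens and two carbons.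

What would someone with only these drawings say? The forecaster pictured the ethyl group on N4 lying close to whichever group stands on the carbon that N4 approaches. The forecaster judged that the methyl group on C3 would be the smaller neighbour for that ethyl group. It reasoned that path 2 would push the ethyl group toward the ester-bearing arm. The forecaster argued that the ester oxygen would draw electron density away and leave C9 the slightly more electrophilic alkyne carbon, but that ranking is probably mistaken, since such a pull tends to make the far carbon, C3, the more electrophilic one. It mistook N8 for the more nucleophilic azide nitrogen and N4 for the more electrophilic one, though in an azide the substituted nitrogen is the nucleophilic end and the terminal nitrogen the electrophilic end. From those premises, the forecaster reasoned that pairing N8 with C9 and N4 with C3 would be the electronic match, and that this pairing would again mean path 1. The forecaster expected that each effect would be weak. The forecaster expected that path 1 would have the lower barrier.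

Here the level is ωB97M-V/def2-TZVP//B3LYP-D3(BJ)/def2-SVP in the gas phase, energies are told in electronic energy and a barrier is measured from the separated molecules, save where something else is named. The blind forecast that path 1 would have the lower barrier does not hold: the barrier in electronic energy above the separated molecules at ωB97M-V/def2-TZVP//B3LYP-D3(BJ)/def2-SVP in the gas phase on path 2, 18.5 kcal/mol, and that on path 1, 18.6 kcal/mol, are about the same.

What separates the two barriers? The barrier in electronic energy above the separated molecules at ωB97M-V/def2-TZVP//B3LYP-D3(BJ)/def2-SVP in the gas phase of path 1 and that of path 2 lie 0.1 kcal/mol apart, which counts as about the same. Path 2 and path 1 lie too close to name a winner.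

We turn to the saddle points. Charges are IAO charges and bond orders are Wiberg bond orders in the IAO basis, at B3LYP-D3(BJ)/def2-SVP. The transition state is early in both paths. Bond by bond, at the transition state of path 2, N4-C9 and N8-C3 are about equally far along. We ask the same of the other pairing: at the transition state of path 1, N8-C9 and N4-C3 are about equally far along. Setting the two saddle points side by side, the two paths are about the same in the mean share of their change in bond order that the two forming bonds have made, the charge on N4, the charge on N8 and the synchronicity, all at the transition state.

Turning to the products, the reaction energy in electronic energy between the separate, relaxed molecules of the two sides at ωB97M-V/def2-TZVP//B3LYP-D3(BJ)/def2-SVP in the gas phase on path 2, -76.8 kcal/mol, is higher than that on path 1, -78.3 kcal/mol. One last look at the barriers: the barrier in electronic energy above the separated molecules at B3LYP-D3(BJ)/def2-SVP in the gas phase on path 2, 12.5 kcal/mol, and that on path 1, 13.2 kcal/mol, are about the same.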